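How much does the barrier move when acetic acid adds across a carbodiimide and the aryl ring on one nitrogen changes?

Let us put one member on the board, the 3-(trifluoromethyl)phenyl one: `C[N:9]=[C:1]=Nc1cccc(C(F)(F)F)c1.C[C:2](=[O:5])[OH:6]>>C[NH:9]/[C:1](=N/c1cccc(C(F)(F)F)c1)[O:5][C:2](C)=[O:6]`. We walk through it slowly. The acid brings its hydrogen H6 across to N9, the nitrogen that carries the methyl group, and its carbonyl oxygen O5 onto C1, the central carbon. So two bonds form, N9-H6 and C1-O5, and one breaks, O6-H6. Reading along the drawing, N9-C1 drops to a single bond, O5-C2 drops to a single bond and C2-O6 rises to a double bond. The product has C1 joined to O5, to N9 and, by a double bond, to the nitrogen that carries the aryl ring. All five members go through this same set of changes.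

What differs, then? Just the aryl ring, which stands on the nitrogen that takes up no hydrogen. That nitrogen is bonded to C1. Three members carry their group para to it: `CN=C=Nc1ccc(C#N)cc1` with a cyano group, `CN=C=Nc1ccc(C)cc1` with a methyl group and `CN=C=Nc1ccc(Cl)cc1` with a chlorine. The 3-(trifluoromethyl)phenyl member carries its group meta, and in `CN=C=Nc1ccccc1F` the fluorine stands ortho, on the ring carbon next to the one bonded to nitrogen. That gives us three groups by place: para, meta and ortho.

How high are the barriers? As our convention for the board, energies are given in electronic energy at ωB97M-V/def2-TZVP//B3LYP-D3(BJ)/def2-SVP in the gas phase and a barrier is counted from the separated molecules, unless something else is named. We start with the cyano and trifluoromethyl rings: the barrier in electronic energy above the separated molecules at ωB97M-V/def2-TZVP//B3LYP-D3(BJ)/def2-SVP in the gas phase for the 3-(trifluoromethyl)phenyl member, 9.3 kcal/mol, and that for the 4-cyanophenyl member, 9.4 kcal/mol, are about the same. The calculation then gives a barrier for the 4-methylphenyl member of 8.7 kcal/mol in electronic energy above the separated molecules at ωB97M-V/def2-TZVP//B3LYP-D3(BJ)/def2-SVP in the gas phase. Next on the board, the barrier in electronic energy above the separated molecules at ωB97M-V/def2-TZVP//B3LYP-D3(BJ)/def2-SVP in the gas phase for the 4-chlorophenyl member, 8.9 kcal/mol, is lower than that for the 2-fluorophenyl member, 10.2 kcal/mol. Over the whole series we have a range of 1.5 kcal/mol between the lowest and the highest value of the barrier in electronic energy above the separated molecules at ωB97M-V/def2-TZVP//B3LYP-D3(BJ)/def2-SVP in the gas phase in the series.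

Which other quantity changes from member to member along with the barrier? We begin by comparing the two sides of each addition, and in rising order of the reaction energy in electronic energy between the separate, relaxed molecules of the two sides at ωB97M-V/def2-TZVP//B3LYP-D3(BJ)/def2-SVP in the gas phase: the 2-fluorophenyl member, -20.7 kcal/mol, and the 3-(trifluoromethyl)phenyl member, -20.4 kcal/mol, and the 4-cyanophenyl member, -20.3 kcal/mol, about the same; the 4-chlorophenyl member, -19.2 kcal/mol, and the 4-methylphenyl member, -18.5 kcal/mol, about the same.

Now we step onto the saddle point, with one note on conventions: the bond orders are of Wiberg's kind, in the IAO basis and the charges are IAO charges, at B3LYP-D3(BJ)/def2-SVP. The transition state is central in all five members.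

How evenly do the three bonds change? The optimised structures have a synchronicity of 0.85 at the transition state of the 4-cyanophenyl member and a synchronicity of 0.83 at the transition state of the 3-(trifluoromethyl)phenyl member. The remaining three have a synchronicity of 0.79 at the transition state of the 4-chlorophenyl member, a synchronicity of 0.78 at the transition state of the 2-fluorophenyl member and a synchronicity of 0.77 at the transition state of the 4-methylphenyl member.

How far have the bonds come by this point? The three forming and breaking bonds have made 42% of their change in bond order on average at the transition state of the 4-cyanophenyl member, and the three forming and breaking bonds have made 46% of their change in bond order on average at the transition state of the 4-methylphenyl member.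

Next we ask about the charge on O6, the oxygen on the breaking bond. The calculation places a charge of -0.47 e on O6 at the transition state of the 4-cyanophenyl member and a charge of -0.48 e on O6 at the transition state of the 3-(trifluoromethyl)phenyl member. The other three structures carry a charge of -0.50 e on O6 at the transition state of the 4-chlorophenyl member, a charge of -0.50 e on O6 at the transition state of the 2-fluorophenyl member and a charge of -0.51 e on O6 at the transition state of the 4-methylphenyl member.

Finally we look inside single members. With the fluorine ortho, which of the bonds has come furthest? At the transition state of the 2-fluorophenyl member, N9-H6 is further along than C1-O5, and at the transition state of the 2-fluorophenyl member, O6-H6 and N9-H6 are about equally far along. What of the two bonds to H6 with the cyano group para? At the transition state of the 4-cyanophenyl member, N9-H6 and O6-H6 are about equally far along. And with the group meta, how does C1-O5 stand against the breaking bond? At the transition state of the 3-(trifluoromethyl)phenyl member, C1-O5 is less advanced than O6-H6.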